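I begin with the drawing: `CS[C:7]#[CH:1].C[S:9][OH:3]>>CS/[CH:7]=[CH:1]/[S@@:9](C)=[O:3]`. C7 carries the methylthio group, and C1 carries a single hydrogen. S9 carries a methyl group and O3, and O3 carries H3. Reading across the arrow, C7-H3 forms, C1-S9 forms and O3-H3 breaks. That is two new bonds and one broken bond, all in one step. As drawn, from left to right, this step is a syn addition of a sulfenic acid to an alkyne over five centres, giving the vinyl sulfoxide.

I commit to one saddle point with the minima on both sides, optimised at B3LYP-D3(BJ)/def2-SVP. Every other level here is a single point on those structures. How high is the barrier where the optimisation was done? What does each other level give for it, and for the reaction energy? The level is B3LYP-D3(BJ)/def2-SVP in the gas phase, the energies are given in electronic energy and a barrier is counted from the separated molecules, unless something else is named. The calculation gives a barrier that comes to 3.8 kcal/mol in electronic energy above the separated molecules at B3LYP-D3(BJ)/def2-SVP in the gas phase. Between the two sides stands a reaction energy of -28.4 kcal/mol in electronic energy between the separate, relaxed molecules of the two sides at B3LYP-D3(BJ)/def2-SVP in the gas phase.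

Now I keep the functional and change only the basis set. Single points there yield a barrier that comes to 5.6 kcal/mol in electronic energy above the separated molecules at B3LYP-D3(BJ)/def2-TZVP//B3LYP-D3(BJ)/def2-SVP in the gas phase. The two sides are separated by a reaction energy of -34.5 kcal/mol in electronic energy between the separate, relaxed molecules of the two sides at B3LYP-D3(BJ)/def2-TZVP//B3LYP-D3(BJ)/def2-SVP in the gas phase. In electronic energy in the gas phase, the change from B3LYP-D3(BJ)/def2-SVP to B3LYP-D3(BJ)/def2-TZVP//B3LYP-D3(BJ)/def2-SVP raises the barrier, counted from the separated molecules, by 1.8 kcal/mol.

Next I change the basis set again and leave out the dispersion correction. This step then carries a barrier that comes to 10.0 kcal/mol in electronic energy above the separated molecules at B3LYP/6-31G(d)//B3LYP-D3(BJ)/def2-SVP in the gas phase. Its two ends give a reaction energy of -28.1 kcal/mol in electronic energy between the separate, relaxed molecules of the two sides at B3LYP/6-31G(d)//B3LYP-D3(BJ)/def2-SVP in the gas phase. In electronic energy in the gas phase, the change from B3LYP-D3(BJ)/def2-SVP to B3LYP/6-31G(d)//B3LYP-D3(BJ)/def2-SVP raises the barrier, counted from the separated molecules, by 6.2 kcal/mol.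

I move on to another functional. Here I note a barrier that comes to 9.5 kcal/mol in electronic energy above the separated molecules at ωB97X-D/def2-TZVP//B3LYP-D3(BJ)/def2-SVP in the gas phase. I also note a reaction energy of -34.3 kcal/mol in electronic energy between the separate, relaxed molecules of the two sides at ωB97X-D/def2-TZVP//B3LYP-D3(BJ)/def2-SVP in the gas phase. In electronic energy in the gas phase, the change from B3LYP-D3(BJ)/def2-SVP to ωB97X-D/def2-TZVP//B3LYP-D3(BJ)/def2-SVP raises the barrier, counted from the separated molecules, by 5.7 kcal/mol.

One further functional stands on the same basis set. I write down a barrier that comes to 9.5 kcal/mol in electronic energy above the separated molecules at ωB97M-V/def2-TZVP//B3LYP-D3(BJ)/def2-SVP in the gas phase. Beside it goes a reaction energy of -32.7 kcal/mol in electronic energy between the separate, relaxed molecules of the two sides at ωB97M-V/def2-TZVP//B3LYP-D3(BJ)/def2-SVP in the gas phase. In electronic energy in the gas phase, the change from B3LYP-D3(BJ)/def2-SVP to ωB97M-V/def2-TZVP//B3LYP-D3(BJ)/def2-SVP raises the barrier, counted from the separated molecules, by 5.7 kcal/mol.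

The last level returns to the basis set of the optimisation with a new functional. For the two ends of the step I get a reaction energy of -33.0 kcal/mol in electronic energy between the separate, relaxed molecules of the two sides at PBE0-D3(BJ)/def2-SVP//B3LYP-D3(BJ)/def2-SVP in the gas phase. In electronic energy in the gas phase, the change from B3LYP-D3(BJ)/def2-SVP to PBE0-D3(BJ)/def2-SVP//B3LYP-D3(BJ)/def2-SVP lowers the barrier, counted from the separated molecules, by 2.9 kcal/mol. For this saddle point I now have a barrier that comes to 0.9 kcal/mol in electronic energy above the separated molecules at PBE0-D3(BJ)/def2-SVP//B3LYP-D3(BJ)/def2-SVP in the gas phase, and also a barrier that comes to 10.4 kcal/mol in electronic energy above the complex of the two partners at PBE0-D3(BJ)/def2-SVP//B3LYP-D3(BJ)/def2-SVP in the gas phase. Keep basis-set superposition in mind: with a double-zeta basis, partners that sit close use each other's basis functions, so the complex and the saddle point both come out a few kcal/mol too low relative to the separated molecules.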